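In `C[N-:6][N+:9]#[C:5]c1ccc(F)cc1.C=[C:3]=[CH2:8]>>C=[C:3]1[N:6](C)[N:9]=[C:5](c2ccc(F)cc2)[CH2:8]1` the bonds to be made are C5-C8 and N6-C3, and the multiple bonding in C8-C3 and C5-N9 has to give way. As drawn, from left to right, this step is a 1,3-dipolar cycloaddition of a nitrile imine to an alkene. The nitrile imine is the three-atom chain of N6, N9 and C5, with a formal negative charge on N6 and a formal positive charge on N9. A methyl group sits on N6, and a para-fluorophenyl group sits on C5. The other reactant is allene, three carbons joined by two double bonds. Its central carbon is C3, and C8 is one of its two methylene ends; C3 carries the other methylene end through its second double bond. The new carbon-carbon bond joins the aryl-bearing C5 to the terminal carbon C8, and the new carbon-nitrogen bond joins the methyl-bearing N6 to the central carbon C3. C8-C3 drops to a single bond. C5-N9 is drawn as a triple bond in the reactant and as a double bond in the product. The product has a five-membered ring of N6, N9, C5, C8 and C3, and it carries no formal charges. The zero of every barrier is the separated molecules; no structure was relaxed in a solvent model: each such model acts on the gas-phase geometries as they are; the level is B3LYP-D3(BJ)/def2-SVP throughout, and the kind of energy is electronic. For this step a barrier of 4.6 kcal/mol in the gas phase stands beside one of 5.4 kcal/mol in a conductor-like polarizable continuum model of toluene; the shift with the change of medium is +0.8 kcal/mol. In the class as counted, 217 steps, eight of ten shifts lie from +0.8 kcal/mol to +1.7 kcal/mol, around a median of +1.2 kcal/mol; this step is one of the counted; it lies at the lower edge of that span. As for a further step of this class, its barrier in the gas phase plus 1.2 kcal/mol stands for the one in the conductor-like model of toluene, plus or minus 0.5 kcal/mol (so far does the span reach from its median); the margin is on the shift alone, not on how true the continuum model is. With this step's own numbers the rule reads 4.6 kcal/mol plus 1.2 kcal/mol, or 5.8 kcal/mol; the barrier computed in the conductor-like model of toluene is 5.4 kcal/mol, and that leaves 0.4 kcal/mol, inside the margin; with nothing added the gap would be 0.8 kcal/mol.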